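I start with what is drawn. The reactant is `c1ccc([C:9]([O:7][CH2:1][CH:5]=[CH2:6])=[CH2:8])cc1`. O7 is the hinge. On one side it holds C1, a methylene group, and C1 is joined to C5, which is double-bonded to the terminal methylene C6. On the other side O7 holds C9. C9 carries the phenyl ring and is double-bonded to the terminal methylene C8. So I have two alkene ends, C6 and C8, linked through a chain that runs over C5, C1, O7 and C9.

The product is `c1ccc([C:9](=[O:7])[CH2:8][CH2:6][CH:5]=[CH2:1])cc1`. I compare bond by bond. C8-C6 forms. O7-C1 breaks. C9-O7 rises to a double bond, which gives the ketone next to the phenyl ring. C1-C5 rises to a double bond, which gives the new terminal alkene. C8-C9 drops to a single bond. C5-C6 drops to a single bond. That makes one bond formed, one bond broken and four changes of order, all in the same step. The phenyl ring stays as it is, attached to C9 throughout.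

At the saddle point the reacting atoms form a ring of six atoms, and its shape is a boat. I commit to that and move on.

Now I need energies, and a convention for them comes before any value: what follows is electronic energy at B3LYP-D3(BJ)/def2-SVP in the gas phase wherever nothing else is named, with each barrier counted from the reactant at its lowest located minimum. The saddle point and the minima on both sides were optimised at that level. Every other level is a single point on those geometries.

My questions are plain. How high is the barrier at the geometry's own level? What do the other levels give for this same saddle point? How far is each from the geometry's own level, and in which direction?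

The barriers come before anything else. Going through the levels by name, the barrier in electronic energy above the reactant at its lowest located minimum in the gas phase, always with the saddle point and the minima on both sides as optimised at B3LYP-D3(BJ)/def2-SVP, comes to 28.6 kcal/mol at B3LYP-D3(BJ)/def2-SVP, 32.1 kcal/mol at B3LYP/def2-SVP, 36.0 kcal/mol at ωB97M-V/def2-SVP and 35.3 kcal/mol at ωB97X-D/def2-SVP.

Next, the reaction energies. At the geometry's own level the calculation finds a -20.4 kcal/mol reaction energy in electronic energy between the separate, relaxed molecules of the two sides at B3LYP-D3(BJ)/def2-SVP in the gas phase. With the dispersion term left off there is a -20.6 kcal/mol reaction energy in electronic energy between the separate, relaxed molecules of the two sides at B3LYP/def2-SVP//B3LYP-D3(BJ)/def2-SVP in the gas phase. Then I note a -21.2 kcal/mol reaction energy in electronic energy between the separate, relaxed molecules of the two sides at ωB97M-V/def2-SVP//B3LYP-D3(BJ)/def2-SVP in the gas phase. The fourth level has a -22.4 kcal/mol reaction energy in electronic energy between the separate, relaxed molecules of the two sides at ωB97X-D/def2-SVP//B3LYP-D3(BJ)/def2-SVP in the gas phase.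

Now the shifts of the barrier, in the same order of levels. For the dispersion term, at B3LYP-D3(BJ)/def2-SVP, in electronic energy, the D3(BJ) dispersion term lowers the barrier, counted from the reactant at its lowest located minimum, by 3.5 kcal/mol. For the next level, in electronic energy in the gas phase, the change from B3LYP-D3(BJ)/def2-SVP to ωB97M-V/def2-SVP//B3LYP-D3(BJ)/def2-SVP raises the barrier, counted from the reactant at its lowest located minimum, by 7.4 kcal/mol. For the remaining one, in electronic energy in the gas phase, the change from B3LYP-D3(BJ)/def2-SVP to ωB97X-D/def2-SVP//B3LYP-D3(BJ)/def2-SVP raises the barrier, counted from the reactant at its lowest located minimum, by 6.7 kcal/mol.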